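What has to happen to the bonds in `O=[C:5]1[CH2:2]/[C:8](=C/Cc2ccccc2)[O:1]1>>O=[C:5]=[CH2:2].C(Cc1ccccc1)=[C:8]=[O:1]`, and what are the molecules on each side?

Two bonds have to break, C2-C8 and C5-O1, and no pair of atoms that stands apart in the reactant becomes bonded. As drawn, from left to right, this step is a [2+2] cycloreversion of a 4-alkylidene beta-lactone to two ketenes.

Start on the left. The reactant `O=C1C/C(=C/Cc2ccccc2)O1` is one molecule, built on a four-membered ring of three carbons and one oxygen. In the labelled drawing `O=[C:5]1[CH2:2]/[C:8](=C/Cc2ccccc2)[O:1]1`, C5 is the carbonyl carbon of the ring's ester group and O1 is the ring oxygen of that group. C2 is a methylene carbon lying between C5 and C8. C8 carries the exocyclic double bond, and the outer carbon of that double bond bears one hydrogen and a benzyl group.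

Now the right side. Breaking the two bonds leaves two fragments of two ring atoms each, C2 with C5 and O1 with C8. C2-C5 rises to a double bond, and O1-C8 rises to a double bond. One product, `O=[C:5]=[CH2:2]`, is the unsubstituted ketene: C5 has double bonds to C2 and to its oxygen. The other product, `C(Cc1ccccc1)=[C:8]=[O:1]`, is a ketene as well: C8 has double bonds to O1 and to the carbon with the benzyl group.

Both reaction energies are differences between the separate, relaxed molecules of the two sides, product side less reactant side; the class is one in which one molecule becomes two; energies, geometries and harmonic frequencies alike come from B3LYP-D3(BJ)/def2-SVP, gas phase; 298.15 K, every species an ideal gas at 1 atm. This step's reaction energy: 29.6 kcal/mol in electronic energy, 12.2 kcal/mol in free energy; the correction is -17.4 kcal/mol. By itself the entropy term is -13.5 kcal/mol: each of the two products has translation and rotation of its own, where the one reactant had a single share; the rest of the correction, -3.9 kcal/mol, is zero-point energy and thermal enthalpy. Over 8,144 computed steps of every class in which one molecule becomes two (up to 24 non-hydrogen atoms), the corrections have their median at -15.1 kcal/mol; -17.1 kcal/mol to -13.3 kcal/mol holds four in five; where no class is known, take 15.1 kcal/mol off the electronic reaction energy and keep a margin of 2.0 kcal/mol. That margin comes from the steps counted, most of which lose a small molecule, and does not hold for every class: many steps that split a molecule take off about 18 kcal/mol. Narrowed to this class (54 counted steps) the median correction is -17.2 kcal/mol and four in five fall between -17.7 kcal/mol and -16.9 kcal/mol; this step lies inside that range. On a further step of the class the estimate of the reaction energy in free energy is its electronic reaction energy less 17.2 kcal/mol, give or take 0.5 kcal/mol (how far that range reaches from its median); the margins told here describe the correction's spread, not the reaction energy's accuracy. The coarser rule, worked on this step, gives 14.5 kcal/mol where the calculation has 12.2 kcal/mol: 2.3 kcal/mol apart, outside the coarser rule's margin of 2.0 kcal/mol. By the class's rule the estimate is 29.6 kcal/mol less 17.2 kcal/mol, or 12.4 kcal/mol: a gap of 0.2 kcal/mol to the computed 12.2 kcal/mol, inside that rule's margin of 0.5 kcal/mol; here the class's rule comes nearer.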